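`C[C@@H:4]1[CH:7]=[C:8](C(=O)C(F)(F)F)[CH2:1][N:6]=[N:9]1>>C/[CH:4]=[CH:7]\[C:8](C(=O)C(F)(F)F)=[CH2:1].[N:6]#[N:9]`

`C[C@@H:4]1[CH:7]=[C:8](c2ccccc2Cl)[CH2:1][N:6]=[N:9]1>>C/[CH:4]=[CH:7]\[C:8](c1ccccc1Cl)=[CH2:1].[N:6]#[N:9]`

Taken from left to right as drawn, the one reaction is a retro-Diels-Alder loss of dinitrogen from a 3,6-dihydropyridazine to a diene and so is the other.

One swap separates the two: the trifluoroacetyl member has a trifluoroacetyl group on C8, the 2-chlorophenyl member a 2-chlorophenyl group on that same carbon. Left-hand side, both members: a six-membered ring, with C1, N6, N9, C4, C7 and C8 in that order around it, double bonds at N6-N9 and C7-C8, and a methyl group on the stereocentre C4. Right-hand side, both members: two molecules, an open-chain diene and dinitrogen. Bonds gone: C4-N9 and C1-N6 break, which opens the ring and lets N6 and N9 leave as a pair. C7-C8 drops to a single bond. Bonds the right-hand side has and the left-hand side lacks: C4-C7 rises to a double bond, C8-C1 rises to a double bond, and N6-N9 rises to a triple bond. The diene chain reads C4, C7, C8, C1, with the methyl group at the C4 end, C1 as the methylene end, and the C4-C7 double bond drawn cis. C4 is no longer a stereocentre. Now the changed group: on each side it sits directly on C8, an atom whose bonds change. In the ring C8 stands between C7 and C1; in the diene it is an inner carbon of the chain.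

The level B3LYP-D3(BJ)/def2-SVP and electronic energy are common to the four reaction energies; lower means more negative or less positive, and a lower member is named only where the two differ by more than 1.0 kcal/mol; for both members the reaction energy is taken between the separate, relaxed molecules of the two sides, right-hand side less left-hand side; the four numbers rest on the structures optimised in the gas phase.

In the gas phase the trifluoroacetyl member shows a reaction energy of -26.9 kcal/mol, the 2-chlorophenyl member one of -28.3 kcal/mol; the 2-chlorophenyl member's reaction energy is the lower of the two, by 1.4 kcal/mol.

In a conductor-like polarizable continuum model of acetonitrile the reaction energy of the trifluoroacetyl member is -23.5 kcal/mol and that of the 2-chlorophenyl member -25.2 kcal/mol; the difference comes to 1.7 kcal/mol, and the lower value belongs to the 2-chlorophenyl member.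

Run the 2-chlorophenyl member's reaction forwards and the trifluoroacetyl member's backwards, on paper: the energy of that exchange is the 2-chlorophenyl member's reaction energy less the trifluoroacetyl member's.

Putting the conductor-like model of acetonitrile in place of the gas phase shifts the trifluoroacetyl member's reaction energy by +3.4 kcal/mol and the 2-chlorophenyl member's by +3.1 kcal/mol; with its sign, the difference is -1.4 kcal/mol before and -1.7 kcal/mol after the change, 0.3 kcal/mol apart.

For 315 pairs from 253 reactions of the class, signs aside, the median is 3.2 kcal/mol for a reaction energy's shift and 0.4 kcal/mol for a difference's change, and 0.8 kcal/mol bounds the change in eight pairs out of ten; a lower member can be named in the gas phase in 240 pairs: in the conductor-like model of acetonitrile the same member is lower in 221, the other in 1, and the call is too close in 18; this pair was itself counted.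

In the case of one more pair from this class, estimate the difference in the conductor-like model of acetonitrile by the one in the gas phase; eight times out of ten the two lie within 0.8 kcal/mol; of the 240 ranked pairs the ranking survives in 221; single reaction energies are shifted at least twice as much, 3.2 kcal/mol against 0.4 kcal/mol in the median; the 0.8 kcal/mol reflects how the differences scatter, not how accurate the continuum model is.

In this pair the difference changes by 0.3 kcal/mol, within the rule's 0.8 kcal/mol; the 2-chlorophenyl member stays the lower member, in the gas phase and in the conductor-like model of acetonitrile.

How often such an estimate holds was counted on some computed cases of the class; for further cases it may hold less often.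

B3LYP-D3(BJ)/def2-SVP puts the gas-phase reaction energies too high: on the same geometries ωB97M-V/def2-TZVP gives -33.1 kcal/mol for the trifluoroacetyl member and -32.7 kcal/mol for the 2-chlorophenyl member. By those values the two reaction energies are too close to rank. In acetonitrile, by the same solvent shifts as above, they become -29.7 kcal/mol for the trifluoroacetyl member and -29.6 kcal/mol for the 2-chlorophenyl member, so there the two reaction energies are too close to rank.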